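What can be trusted before any number arrives is only what the drawing shows. The reactant `N[c:7]1[o:3][cH:1][cH:9][cH:2]1` is a five-membered ring of one oxygen and four carbons. C7 carries the amino group and is joined to the ring oxygen O3 on one side and to C2 on the other. C2 bears the hydrogen H2 and has C9 as its other neighbour. C9 is joined to C1, and C1 closes the ring back to O3. The product `N[C:7]#[C:2][CH2:9][CH:1]=[O:3]` is an open chain: the amino group sits on C7, a triple bond links C7 and C2, C9 has become a methylene carbon that now holds the former H2, and C1 with O3 is an aldehyde group at the end of the chain.

From the two drawings the ledger of bonds can be written down. C2-H2 breaks. C9-H2 forms. C7-O3 breaks, and with it the ring opens. C1-O3 rises to a double bond.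

That much is bookkeeping, and it leaves the real matters open. Do the shift of the hydrogen and the opening of the ring go together, or one after the other? Where on the path does the transition state lie? How high is it?

To speak of how far a bond has come, a yardstick has to be fixed: by bond order is meant the Wiberg bond order in the IAO basis, by charge the IAO charge. The energies need a convention too: unless something else is named, an energy here is an electronic energy at B3LYP-D3(BJ)/def2-SVP in the gas phase, and a barrier is counted from the minimum at the reactant end of the path.

The sequence is the thing to settle at the outset, and in the calculation along the path C2-H2 changes before C7-O3. The other bond to H2 can be held against the ring bond in the same way: along the path C7-O3 lags behind C9-H2.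

Next, the top of the path. There the points to inspect are where H2 stands between C2 and C9, and whether O3 still holds on to C7. The optimised saddle point supplies them: at 30% of the stretch of the path in which the bonds change the electronic energy at B3LYP-D3(BJ)/def2-SVP in the gas phase is 90.0 kcal/mol above the minimum at the reactant end of the path, with C9-H2 at 1.15 Å (bond order 0.71), C2-H2 at 1.67 Å (0.15), C7-O3 at 1.40 Å (1.01).

How much weight does that height bear? Taken as the barrier of the step, it is a 90.0 kcal/mol barrier in electronic energy above the minimum at the reactant end of the path at B3LYP-D3(BJ)/def2-SVP in the gas phase. A second functional on the same geometry yields an 89.0 kcal/mol barrier in electronic energy above the minimum at the reactant end of the path at ωB97M-V/def2-TZVP//B3LYP-D3(BJ)/def2-SVP in the gas phase.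

What remains to be checked is the far end of the stretch. The bond to watch there is the one between the amino-bearing carbon and the ring oxygen, along with the energy that goes with it. Near the product end, at 98% of the stretch of the path in which the bonds change the electronic energy at B3LYP-D3(BJ)/def2-SVP in the gas phase is 67.2 kcal/mol above the minimum at the reactant end of the path, with C9-H2 at 1.11 Å (bond order 0.90), C2-H2 at 2.18 Å (0.00), C7-O3 at 2.01 Å (0.17).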